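In `C=[C:9]([O:8]O)/[C:4](C)=[N:3]/C>>C=[C:9]1[N:3](C)[C:4]1(C)[O:8]O` the bonds to be made are C9-N3 and C4-O8, and the bond to be broken is C9-O8. The steps classed with this one are steps that start from one molecule, taken from a public data set and computed anew; they share one pattern of bonds with it: a carbon-nitrogen bond forms, a carbon-oxygen bond forms, a carbon-oxygen bond breaks and a carbon-nitrogen double bond becomes a single bond. Of a structure only the changing bonds, and which of them have an atom in common, decide on membership; 9 non-hydrogen atoms is the largest member's size.

The reactant is a single open-chain molecule, an imine with a hydroperoxy group on its carbon backbone. That backbone runs from a methylene end through C9 and C4 to N3. C9 carries the methylene by a double bond and holds the hydroperoxy group through O8. C4 is joined to C9, carries a methyl group and is double-bonded to N3, and N3 carries a methyl group of its own. The hydroperoxy group has to leave C9 for the neighbouring carbon: C9-O8 breaks and C4-O8 forms. C4-N3 drops to a single bond, and C9-N3 forms as a new bond. At the saddle point the reacting atoms C9, N3, C4 and O8 form a ring of four atoms. The product has a new three-membered ring of two carbons and one nitrogen, an aziridine. C9 now bears nitrogen where it bore oxygen, C4 bears the hydroperoxy group beside its methyl group, and N3 is bonded to both ring carbons.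

Geometries from B3LYP-D3(BJ)/def2-SVP; on them electronic energies in the gas phase, barriers from the minimum at the reactant end of the path. Between B3LYP/def2-SVP and B3LYP-D3(BJ)/def2-SVP this step's barrier moves by -0.1 kcal/mol: from 94.5 kcal/mol to 94.4 kcal/mol. Of its class 74 steps are computed alike: for them that move has a median of -0.4 kcal/mol, and eight of ten lie between -1.6 kcal/mol and +0.2 kcal/mol: this step lies inside that span. The class's median move is small, -0.4 kcal/mol, so it is the allowance that counts; for a next step of this class computed alike, add the class's median to its barrier at B3LYP/def2-SVP and allow 1.2 kcal/mol either way for the barrier at B3LYP-D3(BJ)/def2-SVP: eight of ten or more of the counted steps lay inside. This step's own barriers, 94.5 kcal/mol at B3LYP/def2-SVP and 94.4 kcal/mol at B3LYP-D3(BJ)/def2-SVP, differ by 0.1 kcal/mol; once the median is added the distance is 0.3 kcal/mol (the sum: 94.1 kcal/mol): within the allowance; for this one step adding the median widens the miss. This step is itself among the 74 steps counted.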